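`C[C:3]1(C)[C:2](=O)[O:7][C@@H:1]1CC#N`

On C3 sit two methyl groups, and C3 is bonded to the carbonyl carbon C2. On C1 sit a hydrogen and a cyanomethyl group, and C1 is bonded to O7 and to C3. The reactant `C[C:3]1(C)[C:2](=O)[O:7][C@@H:1]1CC#N` contains a four-membered ring. As drawn, from left to right, this step is a loss of carbon dioxide from a beta-lactone ([2+2] cycloreversion to an alkene). C3-C2 and C1-O7 break, and C3-C1 and O7-C2 each rise to a double bond. The products are the alkene `CC(C)=CCC#N` and carbon dioxide `O=C=O`.

The forecaster reasoned that the two methyl groups on C3 would weaken C3-C2 by stabilising the developing alkene, which should reduce the barrier somewhat. The cyanomethyl group on C1 was expected to disfavour cationic character at C1 and should raise the barrier only slightly. For the overall step, the forecaster reasoned that opening the ring and forming carbon dioxide should place the products below the reactant. It also thought that electronic energy without entropy would temper this gain.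

The discussion that now opens concerns one saddle point and the several numbers that may be quoted for it. Barriers are counted from the reactant at its lowest located minimum; unless something else is named they are given in electronic energy, in the gas phase, at ωB97M-V/def2-TZVP//B3LYP-D3(BJ)/def2-SVP. For the bare electronic energy, the calculation gives a 45.3 kcal/mol barrier in electronic energy above the reactant at its lowest located minimum at ωB97M-V/def2-TZVP//B3LYP-D3(BJ)/def2-SVP in the gas phase. The blind forecast of 41.0 kcal/mol for the barrier in electronic energy above the reactant at its lowest located minimum at ωB97M-V/def2-TZVP//B3LYP-D3(BJ)/def2-SVP in the gas phase was 4.3 kcal/mol too low.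

Zero-point energy comes next, and the same saddle point stands at a 42.7 kcal/mol barrier in electronic energy with zero-point energy above the reactant at its lowest located minimum at ωB97M-V/def2-TZVP//B3LYP-D3(BJ)/def2-SVP in the gas phase. Enthalpy is the next kind of energy, with a 43.1 kcal/mol barrier in enthalpy above the reactant at its lowest located minimum at ωB97M-V/def2-TZVP//B3LYP-D3(BJ)/def2-SVP in the gas phase. The harmonic treatment of free energy yields a 42.0 kcal/mol barrier in free energy (harmonic, 1 atm) above the reactant at its lowest located minimum at ωB97M-V/def2-TZVP//B3LYP-D3(BJ)/def2-SVP in the gas phase. Its counterpart at the other standard state is a 42.0 kcal/mol barrier in free energy (harmonic, 1 M) above the reactant at its lowest located minimum at ωB97M-V/def2-TZVP//B3LYP-D3(BJ)/def2-SVP in the gas phase.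

The treatment of low modes after Grimme places the entropy of each vibration between that of a harmonic oscillator and that of a free rotor, closer to the rotor the softer the vibration, while zero-point energy and enthalpy stay harmonic. With that treatment the saddle point stands at a 42.2 kcal/mol barrier in free energy (low modes after Grimme, 1 atm) above the reactant at its lowest located minimum at ωB97M-V/def2-TZVP//B3LYP-D3(BJ)/def2-SVP in the gas phase. The last entry in this series, for the other standard state, is a 42.2 kcal/mol barrier in free energy (low modes after Grimme, 1 M) above the reactant at its lowest located minimum at ωB97M-V/def2-TZVP//B3LYP-D3(BJ)/def2-SVP in the gas phase.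

The end point of the step remains to be placed. It comes out with a -8.2 kcal/mol reaction energy in electronic energy between the separate, relaxed molecules of the two sides at ωB97M-V/def2-TZVP//B3LYP-D3(BJ)/def2-SVP in the gas phase. The blind forecast of -12.0 kcal/mol for the reaction energy in electronic energy between the separate, relaxed molecules of the two sides at ωB97M-V/def2-TZVP//B3LYP-D3(BJ)/def2-SVP in the gas phase was 3.8 kcal/mol too low.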